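Take nothing on trust beyond the drawing: `c1c(ccc(c1)C#N)[C@@H]1OC(=O)[C:9]1=[CH2:1].C1CCC[CH:4]C1>>C1CCCC[CH:4]1[CH2:1][C:9]1[C@H](c2ccc(C#N)cc2)OC1=O`. The substrate carries a four-membered ring of three carbons and one oxygen, with an ester group inside it. C9 belongs to that ring: it is bonded to the carbonyl carbon, to the ring carbon that bears the cyanophenyl group, and by a double bond to C1. C1 is a methylene end with two hydrogens. C4, in the cyclohexyl radical, is the ring carbon with one hydrogen and the unpaired electron. As drawn, the step is an attack of a carbon radical at the methylene carbon of an alkene that bears a carbonyl group.

What has to change? C1-C4 forms, and C1-C9 falls to a single bond. In the product the unpaired electron sits on C9, next to the carbonyl carbon.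

A drawing gives neither distances nor energies, and those have to be known. At the saddle point, how far apart are C1 and C4, and how long is C1-C9? The saddle point has a C1-C4 distance of 2.39 Å at the saddle and a C1-C9 distance of 1.34 Å at the transition state. A length for C1-C9 needs its values on either side for comparison. These are a C1-C9 distance of 1.32 Å at the path's start and a C1-C9 distance of 1.47 Å at the path's end. What length does the new bond have in the product? The computed structure has C1-C4 measuring 1.55 Å at the path's end.

A cost is the next thing to establish: what is the barrier, and where does the step come out? For that, gas-phase free energy (low modes after Grimme, 1 atm and 298 K) is meant, counted from the complex of both partners. A neural network potential named OrbMol v2 supplied energies and structures. The climb comes out as a 5.3 kcal/mol barrier. For the balance of the whole step, the computation gives a -23.5 kcal/mol reaction energy, between the path's two minima. A single arrangement and conformer of the partners was followed, and a lower one is not ruled out. The potential was trained to match ωB97M-V with def2-TZVPD.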